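`O=c1o[cH:9][c:4](-c2ccccc2)[cH:8][cH:7]1.CO[C:6]#[CH:2]>>CO[C:6]1=[CH:2][C@@H:7]2C(=O)O[C@H:9]1[C:4](c1ccccc1)=[CH:8]2`

`O=c1o[cH:9][c:4](-c2ccccc2)[cH:8][cH:7]1.FC(F)(F)[C:6]#[CH:2]>>O=C1O[C@@H:9]2[C:4](c3ccccc3)=[CH:8][C@H:7]1[CH:2]=[C:6]2C(F)(F)F`

As drawn, from left to right, either reaction is a Diels-Alder reaction of a 2-pyrone with an alkyne.

One group differs between the two structures: the methoxy member carries a methoxy group on C6 of the alkyne, and the trifluoromethyl member carries a trifluoromethyl group on that carbon. The pyrone partner is identical in both. It is a six-membered ring of five carbons and one oxygen, a cyclic ester with its carbonyl group attached to the ring oxygen. A phenyl group stands on C4. C7 lies next to the carbonyl carbon, and C9 lies next to the ring oxygen. The other partner is a terminal alkyne in each case: C2 carries a hydrogen, and C6 carries the varied group.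

In both members two bonds form, C7-C2 and C9-C6. The drawing marks no bond as broken. Inside the pyrone, C7-C8 drops to a single bond, C4-C9 drops to a single bond, and C8-C4 rises to a double bond. On the alkyne side, C2-C6 goes from a triple bond to a double bond. The varied group sits directly on a reacting atom: C6 is one end of the new bond C9-C6.

Each product is a bridged bicyclic lactone. A new six-membered carbon ring holds two double bonds. The ester unit stays intact and spans that ring as a bridge between C7 and C9. In the product, the varied group stands on the alkene carbon C6.

The barriers are given in electronic energy, in the gas phase; at 1.0 kcal/mol or less a gap counts as too close to call; both members' barriers are counted from the separated molecules; one set of geometries, from B3LYP-D3(BJ)/def2-SVP, serves both levels.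

The methoxy member comes to a barrier of 21.2 kcal/mol at M06-2X/def2-TZVP, the trifluoromethyl member to one of 18.0 kcal/mol, a gap of 3.2 kcal/mol with the trifluoromethyl member as the lower.

At ωB97M-V/def2-TZVP one finds a barrier of 20.2 kcal/mol for the methoxy member and of 17.2 kcal/mol for the trifluoromethyl member: the two lie 3.0 kcal/mol apart, and the trifluoromethyl member has the lower barrier.

The change from M06-2X/def2-TZVP to ωB97M-V/def2-TZVP moves the methoxy member's barrier by -1.0 kcal/mol and the trifluoromethyl member's by -0.8 kcal/mol; taken as the trifluoromethyl member's barrier less the methoxy member's, the gap is -3.2 kcal/mol at M06-2X/def2-TZVP and -3.0 kcal/mol at ωB97M-V/def2-TZVP, a move of 0.2 kcal/mol.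

Across 533 counted pairs of 315 reactions in this class, the sizes of the moves have these medians: 0.5 kcal/mol for a barrier, 0.3 kcal/mol for a gap; for eight of ten gaps the move is 0.6 kcal/mol or less; counted over the 319 pairs whose gap is called at M06-2X/def2-TZVP: the same order at ωB97M-V/def2-TZVP in 273, the other order in none, too close to call in 46; the count takes in this pair too.

Where a further pair of the class comes in, what the gap is at M06-2X/def2-TZVP serves as the estimate at ωB97M-V/def2-TZVP, and eight of ten stay within 0.6 kcal/mol of that; a barrier by itself moves by 0.5 kcal/mol in the median, more than a gap (0.3 kcal/mol) but less than twice as far; the 0.6 kcal/mol comes from the spread of the gaps' moves and says nothing of the error of either level.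

This pair's own move of the gap, 0.2 kcal/mol, lies within the 0.6 kcal/mol that covers eight cases of ten; the trifluoromethyl member has the lower barrier at M06-2X/def2-TZVP and at ωB97M-V/def2-TZVP alike: the order holds.

How often such an estimate holds was counted on some computed cases of the class; for further cases it may hold less often.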